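Exam question: which bonds change in the step `CC(C)/[CH:2]=[S+:1]/[O-:7].Brc1ccc([CH:9]=[CH2:3])cc1>>CC(C)[C@@H:2]1[S:1][O:7][CH2:3][C@H:9]1c1ccc(Br)cc1`, where on its path does the transition state lie, and how does the energy run along that path?

Answer. Start from the groups on the reacting atoms. In `CC(C)/[CH:2]=[S+:1]/[O-:7]`, C2 carries an isopropyl group and one hydrogen and is double-bonded to S1; S1 bears a formal positive charge, and O7, singly bonded to S1, bears a formal negative charge. In `Brc1ccc([CH:9]=[CH2:3])cc1`, C9 carries one hydrogen and a para-bromophenyl group and is double-bonded to C3, a methylene end. The product `CC(C)[C@@H:2]1[S:1][O:7][CH2:3][C@H:9]1c1ccc(Br)cc1` is a ring of five atoms: one sulfur, one oxygen and three carbons. The isopropyl group stays on C2 and the bromophenyl group stays on C9 in that ring, with C3 between C9 and O7. Reading round the ring gives S1 bonded to C2 and to O7, so C2 is joined to C9 and O7 to C3. The drawn product carries no formal charges. Two bonds form: C2-C9 and O7-C3. C2-S1 drops to a single bond, and C9-C3 drops to a single bond.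

The step drawn here, read from left to right, is a 1,3-dipolar cycloaddition of a sulfine (a thiocarbonyl oxide) to an alkene.

Two conventions are needed for the numbers. For the bonds, by bond order is meant the Wiberg bond order in the IAO basis, by charge the IAO charge. For the energies, unless something else is named, an energy here is an electronic energy at B3LYP-D3(BJ)/def2-SVP in the gas phase, and a barrier is counted from the complex of the two partners. The path computed for this step runs through the exo saddle point, though the endo one is lower in energy.

The atoms to watch along the path are C2 and C9, and O7 and C3. At 3% of the stretch of the path in which the bonds change the electronic energy at B3LYP-D3(BJ)/def2-SVP in the gas phase is 9.4 kcal/mol above the complex of the two partners, with C2-C9 at 2.77 Å (bond order 0.04), O7-C3 at 2.55 Å (0.07).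

Where on the stretch in which C2-C9 and O7-C3 form does the transition state lie? The transition state comes at 49% of the stretch of the path in which the bonds change.

Is the transition state on the way to C2-C9 and O7-C3 early or late? Judged by how far the bond changes have come, the transition state is early.

How high is the barrier on the way to C2-C9 and O7-C3? The calculation gives a barrier of 19.1 kcal/mol in electronic energy above the complex of the two partners at B3LYP-D3(BJ)/def2-SVP in the gas phase, and beside it stands a barrier of 26.9 kcal/mol in electronic energy above the complex of the two partners at ωB97M-V/def2-TZVP//B3LYP-D3(BJ)/def2-SVP in the gas phase.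

The path has a single stage.

Past the transition state, the same atoms C2, C9, O7 and C3 are the ones to read again. At 98% of the stretch of the path in which the bonds change the electronic energy at B3LYP-D3(BJ)/def2-SVP in the gas phase is 15.5 kcal/mol below the complex of the two partners, with C2-C9 at 1.77 Å (bond order 0.88), O7-C3 at 1.47 Å (0.94). The point at 98% of that stretch is not the path's end: its energy stands 15.1 kcal/mol above the minimum at the product end of the path. The step has a reaction energy in electronic energy between the minima at the two ends of the path at B3LYP-D3(BJ)/def2-SVP in the gas phase that comes to -30.6 kcal/mol. Oxidised sulfur needs a larger basis than def2-SVP. B3LYP-D3(BJ)/def2-SVP puts this step's reaction energy too low: on the same geometries ωB97M-V/def2-TZVP gives -25.7 kcal/mol.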